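`Cn1ccnc1[S:3][c:9]1cnc(C(C)(C)C)[n:6][c:7]1-[c:4]1[cH:1]ccc[c:2]1[OH:8]`
`O=C(C[S:17][c:11]1nc[n:15][n:18]1-[c:12]1[c:10]([Cl:16])cc(Cl)c[cH:14]1)Nc1cccnc1Cl`

Rings first: a pyrimidine and a benzene ring joined by the single bond C7-C4 in `Cn1ccnc1[S:3][c:9]1cnc(C(C)(C)C)[n:6][c:7]1-[c:4]1[cH:1]ccc[c:2]1[OH:8]`, molecule A, and a triazole and a benzene ring joined by the single bond N18-C12 in `O=C(C[S:17][c:11]1nc[n:15][n:18]1-[c:12]1[c:10]([Cl:16])cc(Cl)c[cH:14]1)Nc1cccnc1Cl`, molecule B. Geometries and energies were taken from OrbMol v2 (a neural network potential). Alike at the moving part: an aromatic ring with nitrogens in it at one end of the axis, a benzene ring at the other. In each the step is a biaryl-type turn through the plane. What differs there: the axis of molecule A runs from carbon to carbon, the axis of molecule B from nitrogen to carbon, and the ring holding the nitrogens is a pyrimidine in one and a triazole in the other.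

Start with molecule A, and trace the ring atoms around the axis before reading any energy. Of the four atoms beside the axis of molecule A, C9 bears a sulfur substituent, N6 is bare, C2 bears a hydroxy group and C1 bears a hydrogen. Which edge meets which when the rings pass? At the saddle point C9 of molecule A faces C1 and N6 faces C2. The angle between the two ring planes of molecule A goes from about 40° before the turn to 6° at the saddle point and to about 40° after the turn. On the edge where C9 of molecule A faces C1, the closest contact at the saddle point is S3···H1 at 2.39 Å. The group joined through C2-O8 of molecule A turns as well. Values are gas-phase electronic energy, measured from the first minimum. The turn goes over a barrier of 4.4 kcal/mol for molecule A. Each barrier comes from one starting conformer only. The step of molecule A ends 1.5 kcal/mol above its start. The potential was fitted to ωB97M-V in def2-TZVPD.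

Now molecule B, with the same habit: atoms beside the axis first, then the edges, then the contacts. Next to the axis of molecule B, N15 is bare, C11 bears a sulfur substituent, C14 bears a hydrogen and C10 bears a chlorine. Going through the plane brings C11 of molecule B past C14 and N15 past C10. The twist about N18-C12 of molecule B goes from about 70° before the turn to 1° in the transition structure and to about 75° after the turn. On the edge where C11 of molecule B faces C14, the closest contact at the saddle point is S17···H14 at 2.27 Å. On the edge where N15 of molecule B faces C10, the closest contact at the transition state is N15···Cl16 at 2.83 Å. N18-C12 of molecule B reads 1.43 Å in the transition structure, against 1.42 Å before the turn and 1.42 Å after the turn. A single transition state was computed for each molecule, and more may exist. The pass costs a barrier of 11.1 kcal/mol for molecule B. The end of molecule B lies at 0.4 kcal/mol against the start, which counts as level.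

Side by side now. Molecule A passes over a barrier 6.7 kcal/mol lower than that of molecule B. Look back at the drawings before pinning that gap on the axis alone: molecule A has a tert-butyl group on the pyrimidine and a methylimidazole ring on its sulfur, while the sulfur of molecule B leads through a methylene group to an amide that ends in a chloropyridine ring. The molecules differ in more than the groups beside the axis.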